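A: Start with the bonds. In `C[N:1]1N[C:7](=O)[CH2:2][C:8]1=[O:5]` a new bond N1-C7 forms, while C2-C7 breaks and N1-C8 breaks. The fragments are `[O:5]=[C:8]=[CH2:2]` and `C[N:1]1N[C:7]1=O`.

B: So the reactant is a five-membered ring with two nitrogen atoms side by side and a carbonyl group on either side of the methylene C2. N1 carries the methyl group and is bonded to C8. C7 hangs on the other nitrogen.

A: Yes. Once N1 is joined to C7, these two atoms and the second nitrogen make a three-membered ring that keeps one carbonyl group. C2, C8 and O5 leave as the other product, in which C2-C8 rises to a double bond.

B: Then N1, C7, C2 and C8 are the atoms to watch. What do we ask?

A: Where on the path does the transition state lie? How high is it? And do N1-C7 and N1-C8 change together, or one after the other?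

B: Conventions before any number.

A: For the energies, the level is B3LYP-D3(BJ)/def2-SVP in the gas phase and the energies are given in electronic energy, unless something else is named; a barrier is counted from the minimum at the reactant end of the path. For the bonding, the charges are IAO charges and the bond orders are of Wiberg's kind, in the IAO basis.

B: Pick a point in the middle of the path and look at N1. Which carbon holds it there, and what is left between C2 and C7?

A: In the calculation, at 51% of the stretch of the path in which the bonds change the electronic energy at B3LYP-D3(BJ)/def2-SVP in the gas phase is 92.3 kcal/mol above the minimum at the reactant end of the path, with N1-C7 at 1.61 Å (bond order 0.57), C2-C7 at 2.19 Å (0.40), N1-C8 at 1.53 Å (0.81).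

B: Where is the saddle point relative to that?

A: The transition state comes at 57% of the stretch of the path in which the bonds change.

B: And its character, by the bonds?

A: Judged by how far the bond changes have come, the transition state is central.

B: Now the height.

A: The computed climb is a barrier of 93.5 kcal/mol in electronic energy above the minimum at the reactant end of the path at B3LYP-D3(BJ)/def2-SVP in the gas phase. A single-point energy on the same geometry gives a barrier of 94.2 kcal/mol in electronic energy above the minimum at the reactant end of the path at ωB97M-V/def2-TZVP//B3LYP-D3(BJ)/def2-SVP in the gas phase.

B: Go on past the top. The thing to look at next is the link that still ties the two fragments, N1-C8, beside the bond of the new small ring.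

A: On the product side of the saddle point, at 75% of the stretch of the path in which the bonds change the electronic energy at B3LYP-D3(BJ)/def2-SVP in the gas phase is 87.4 kcal/mol above the minimum at the reactant end of the path, with N1-C7 at 1.43 Å (bond order 0.86), C2-C7 at 2.69 Å (0.03), N1-C8 at 1.73 Å (0.53).

B: That leaves the question about the two bonds at N1. Is there a sequence?

A: There is, and the calculation settles it for this pair: along the path N1-C8 lags behind N1-C7.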